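I start at the reactant end of the path, where every bond stands as drawn on the left. The step as drawn is `C[B@@H-:9](c1ccoc1)[N+:3](C)=[CH2:1]>>C[B:9](c1ccoc1)[N:3](C)[CH3:1]`. As drawn, from left to right, this step is a hydride shift from boron to carbon in the Lewis adduct of a borane and an imine. The step starts from the Lewis adduct of the borane and the imine, and the B-N bond stays; the saddle point and the path are computed here for that adduct alone, in the gas phase.

I read the left side atom by atom. B9 has four neighbours: a methyl group, a ring carbon, H9 and N3. The ring has five atoms, one of them oxygen. B9 carries a formal minus charge. N3 has three neighbours: a methyl group, B9 and C1. It carries a formal plus charge, and its link to C1 is a double bond. C1 is a methylene end with two hydrogens.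

Now the right side. B9 has three neighbours: the methyl group, the ring carbon and N3. Neither B9 nor N3 carries a formal charge there. C1 holds three hydrogens, and H9 is one of them. The ring and the methyl groups on B9 and N3 look the same on both sides.

So I can name the drawn change. H9-C1 forms. B9-H9 breaks. C1-N3 drops to a single bond. B9 and C1 are both joined to N3, so H9 travels between two neighbours of N3. That settles the bonds for me. What stays open is the place of the transition state, the height of the barrier and the energy of the whole step. I take these in turn along the path, and I fix my terms now. Here the level is B3LYP-D3(BJ)/def2-SVP in the gas phase, energies are told in electronic energy and a barrier is measured from the minimum at the reactant end of the path, save where something else is named. Bond orders are Wiberg bond orders in the IAO basis.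

Where does the transition state lie? The transition state lies at 24% of the stretch of the path in which the bonds change. Early or late is judged here by the bond orders: on average the two forming and breaking bonds have come 17% of their way at the transition state (early under 40%, late over 60%), which makes it early; the place on the way, in per cent of the stretch, is a second measure.

I turn to H9 and read its distances to C1 and B9. 26% into the stretch of the path in which the bonds change, the electronic energy at B3LYP-D3(BJ)/def2-SVP in the gas phase stands at 29.9 kcal/mol above the minimum at the reactant end of the path; H9-C1 is 1.84 Å long (bond order 0.13), B9-H9 is 1.27 Å long (0.73).

How high is the barrier? The calculation gives a barrier of 29.9 kcal/mol above the minimum at the reactant end of the path, in electronic energy at B3LYP-D3(BJ)/def2-SVP in the gas phase. Beside it stands a barrier of 29.2 kcal/mol above the minimum at the reactant end of the path, in electronic energy at ωB97M-V/def2-TZVP//B3LYP-D3(BJ)/def2-SVP in the gas phase.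

Now I look at H9 again, between C1 and B9. 96% into the stretch of the path in which the bonds change, the electronic energy at B3LYP-D3(BJ)/def2-SVP in the gas phase stands at 1.1 kcal/mol above the minimum at the reactant end of the path; H9-C1 is 1.12 Å long (bond order 0.89), B9-H9 is 1.99 Å long (0.04). From the point at 96% of that stretch the energy has 34.8 kcal/mol yet to fall to the minimum at the product end of the path. The step has a reaction energy of -33.7 kcal/mol between the minima at the two ends of the path, in electronic energy at B3LYP-D3(BJ)/def2-SVP in the gas phase.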